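`O=[C:9]1[CH:3]=[C:4](c2ccccc2)[C@H:6]1C1CC1`

The bonds to watch are C9-C6, C9-C3, C4-C6 and C3-C4, all in this reaction: `O=[C:9]1[CH:3]=[C:4](c2ccccc2)[C@H:6]1C1CC1>>O=[C:9]=[CH:3]/[C:4](c1ccccc1)=[CH:6]\C1CC1`. C9-C6 breaks, and that is the only bond lost. No new bond forms in this step. C9-C3 rises to a double bond, C4-C6 rises to a double bond, and C3-C4 drops to a single bond.

On the left stands `O=[C:9]1[CH:3]=[C:4](c2ccccc2)[C@H:6]1C1CC1`, a cyclobutenone, with C9, C3, C4 and C6 making up a four-membered ring. C9 is the carbonyl carbon, C3 bears one hydrogen and carries the ring double bond to C4, C4 carries the phenyl group, and C6 is the stereocentre, with one hydrogen and the cyclopropyl group. On the right stands `O=[C:9]=[CH:3]/[C:4](=[CH:6]\C1CC1)c1ccccc1`, a vinylketene with no ring left between those carbons. The carbons run in the same order as they did around the ring, C9, C3, C4, C6, with the link from C6 back to C9 gone. The oxygen stays on C9, which now ends the chain as a ketene carbon, double-bonded on both sides. C4 keeps the phenyl group, and C6 keeps its hydrogen and the cyclopropyl group. The stereocentre at C6 is gone in the product, and the double bond between C4 and C6 is drawn with one defined geometry. Nothing is added and nothing leaves, so reactant and product are isomers and one molecule does all the work, with no partner drawn. For anyone planning with this ring, the question is how high the barrier to opening is.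

Each number in a solvent rests on single points at the gas-phase geometries, in electronic energy at B3LYP-D3(BJ)/def2-SVP, and is set against the gas phase; the barrier is counted from the minimum at the reactant end of the path; up to 0.5 kcal/mol counts as about the same. In the calculation this ring opening has a barrier of 28.1 kcal/mol in the gas phase. The conductor-like model raises the barrier by 2.0 kcal/mol in acetonitrile and raises it by 1.1 kcal/mol in toluene. SMD raises the barrier by 2.0 kcal/mol in acetonitrile and raises it by 1.2 kcal/mol in toluene. Which of the two continuum models is used, the conductor-like one or SMD, moves the barrier by no more than 0.5 kcal/mol for either solvent. The phenyl group on C4 and the cyclopropyl group on C6 stay attached on both sides of the reaction as drawn. The charges are IAO charges. The labelled atoms are the ring carbons C9, C3, C4 and C6 as drawn, and the bonds that change at them are C9-C6, which breaks, C9-C3 and C4-C6, which rise to double bonds, and C3-C4, which drops to a single bond. At the transition state the labelled atoms bear 0.16 e more charge, signs aside, than at the reactant end of the path. Take 100 steps computed alike whose labelled atoms bear over 0.10 e more charge, signs aside, at the transition state: acetonitrile in the conductor-like model lowers the barrier in 64 of them, leaves it about the same in 20 and raises it in 16; this step is among the 16 with the higher barrier; in SMD acetonitrile raises this step's barrier.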